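Let us begin by reading the drawing of `[H]/N=[C:6]1\[NH:4][C:2]1(CN)[CH:7](C)C`. There is a ring of three atoms: C2, N4 and C6. C6 carries an exocyclic imine nitrogen with one hydrogen. N4 is a ring nitrogen with its own hydrogen. C2 is quaternary: besides its two ring bonds it holds an aminomethyl group and C7, the central carbon of an isopropyl group. The product `[H]/N=[C:6](/[C:2](CN)=[N:4]/[H])[CH:7](C)C` is an open chain in which C2 and C6 remain bonded and each is drawn with a double bond to a nitrogen.

Which bonds have to change between the two drawings? C7-C6 forms, so the isopropyl group stands on the neighbouring carbon in the product. C7-C2 breaks. C6-N4 breaks, which opens the small ring. C2-N4 rises to a double bond. The reacting atoms C7, C2, N4 and C6 make up a ring of four atoms at the saddle point.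

What would one anticipate from the drawings alone? The forecaster pictured C7 bridging between C2 and C6 at the saddle point. It reasoned that the lone pair developing on N4 should push into C2 and release the isopropyl group before C6 has taken it up. The bond to C2 was therefore expected to be stretched and the bond to C6 to be only partly made. For the energy, the forecaster argued that ring opening and a conjugated diimine should help, and that cleaving two bonds at once in a neutral molecule should cost something all the same.

Now we turn to the geometry of the saddle point. The calculation gives C7-C6 at 2.29 Å and C7-C2 at 1.92 Å and C6-N4 at 2.37 Å at the transition state. On the new carbon-carbon contact: the forecast of 2.20 Å for C7-C6 came out 0.09 Å too short, which counts as a hit. On the carbon-carbon bond that is given up: the forecast of 2.05 Å for C7-C2 came out 0.13 Å too long, which counts as a hit.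

Distances alone leave open how far each bond has come, and for that we need bond orders. A word on what these are: the bond orders are of Wiberg's kind, in the IAO basis and the charges are IAO charges, at B3LYP-D3(BJ)/def2-SVP on the data set's geometries. For the migrating group we find that C7-C2 has made 49% of its change in bond order at the transition state, and C7-C6 has made 24% of its change in bond order. On these two bonds: the blind forecast that C7-C2 would be further along than C7-C6 at the transition state holds: at the transition state, C7-C6 is less advanced than C7-C2. And the ring bond to nitrogen? There C6-N4 has made 85% of its change in bond order at the transition state, and at the transition state, C6-N4 is further along than C7-C2. The remaining ring bond shows a C2-N4 bond order of 1.40 at the transition state. Where does the charge sit while C7 is held between two carbons? The calculation finds N4 with a charge of -0.68 e and C6 with a charge of 0.28 e, with C7 with a charge of -0.08 e. On the whole picture, the three forming and breaking bonds have made 53% of their change in bond order on average, and the transition state is central.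

Only now do we ask about energies, and we fix the convention beforehand: the level is B3LYP-D3/TZVP in the gas phase and the energies are given in electronic energy, unless something else is named; a barrier is counted from the reactant as the data set optimised it on its own. Bond orders and charges are ours, at B3LYP-D3(BJ)/def2-SVP on the geometries of the RGD1 data set; the energies are that set's own, at B3LYP-D3/TZVP; the set assigned the saddle point to this reaction with a trained classifier, and it reports no path followed from it at a DFT level. How high is the climb? The calculation gives a 60.2 kcal/mol barrier in electronic energy at B3LYP-D3/TZVP in the gas phase (above the reactant as the data set optimised it on its own). On that height: the blind forecast of 32.0 kcal/mol for the barrier in electronic energy at B3LYP-D3/TZVP in the gas phase (above the reactant as the data set optimised it on its own) came out 28.2 kcal/mol too low. How do the two sides compare? The calculation gives a reaction energy in electronic energy at B3LYP-D3/TZVP in the gas phase (between the molecules of the two sides, each as the data set optimised it on its own) that comes to -23.4 kcal/mol. For the way back from the open diimine the calculation gives an 83.6 kcal/mol reverse barrier in electronic energy at B3LYP-D3/TZVP in the gas phase (above the product as the data set optimised it on its own).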